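In `O=Cc1c[c:1]([O:9][CH2:5][CH:10]=[CH2:3])[cH:11][cH:2][cH:7]1>>O=CC1=C[C:1](=[O:9])[C@@H:11]([CH2:3][CH:10]=[CH2:5])[CH:2]=[CH:7]1`, C11-C3 forms and O9-C5 breaks. The reactant `[CH2:3]=[CH:10][CH2:5][O:9][c:1]1[cH:11][cH:2][cH:7]c(C=O)c1` is a benzene ring with two substituents in a meta relation: a formyl group on an unlabelled ring carbon and an allyloxy group on C1. The ether oxygen O9 is bonded to the methylene carbon C5, C5 to the methine carbon C10, and C10 to the terminal methylene carbon C3. C1 has C11 as one ring neighbour, and C11 stands para to the formyl-bearing carbon. C11 is joined to C2, and C2 to C7, which closes the ring at the formyl-bearing carbon. The terminal carbon C3 is the atom that bonds to the ring, so the chain is attached at the opposite end from the one it started with, and C5 becomes the new terminal methylene carbon. Six further bonds change in order. C10-C3 drops to a single bond and C5-C10 rises to a double bond, which shifts the alkene along the chain. C1-O9 rises to a double bond, which makes C1 a ketone carbon, and C11-C1 drops to a single bond. In the ring, C11-C2 drops to a single bond and C2-C7 rises to a double bond. The product `[CH2:5]=[CH:10][CH2:3][C@H:11]1[CH:2]=[CH:7]C(C=O)=C[C:1]1=[O:9]` is a cyclohexadienone, and its six-membered carbocycle has lost the benzene pattern of the reactant. C11 keeps its hydrogen and is now a tetrahedral stereocentre carrying the allyl group. At the saddle point of this Claisen rearrangement, C1, O9, C5, C10, C3 and C11 form a six-membered ring in a boat shape, and C11-C2 and C2-C7 lie outside that ring.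

Each number in a solvent rests on single points at the gas-phase geometries, in electronic energy at B3LYP-D3(BJ)/def2-SVP, and is set against the gas phase; the barrier is counted from the minimum at the reactant end of the path; up to 0.5 kcal/mol counts as about the same. In the calculation, the step from the allyl ether to the dienone has a barrier of 37.9 kcal/mol in the gas phase. Acetonitrile lowers the barrier by 2.0 kcal/mol in the conductor-like model and lowers it by 1.6 kcal/mol in SMD. Toluene lowers the barrier by 1.1 kcal/mol in the conductor-like model and lowers it by 0.8 kcal/mol in SMD. Of the two solvents in the conductor-like model, acetonitrile gives the lower barrier, by 0.9 kcal/mol. Charges are IAO charges. The labelled atoms are the ring carbons C1, C11, C2 and C7, the oxygen O9 and the chain carbons C5, C10 and C3, and at them C11-C3 forms, O9-C5 breaks, C1-O9, C5-C10 and C2-C7 rise to double bonds, and C11-C1, C10-C3 and C11-C2 drop to single bonds. At the transition state the labelled atoms bear 0.22 e more charge, signs aside, than at the reactant end of the path. Take 100 steps computed alike whose labelled atoms bear over 0.10 e more charge, signs aside, at the transition state: acetonitrile in the conductor-like model lowers the barrier in 64 of them, leaves it about the same in 20 and raises it in 16; this step is among the 64 with the lower barrier; in SMD acetonitrile lowers this step's barrier.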